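Begin at the reactant end of the path, where every bond still stands as you see it drawn. Here is the whole reaction: `O=C1CC/[N+:3](=[CH:2]\C2CCC2)[N-:9]1.C[CH:6]=[O:7]>>C[C@@H:6]1[N:9]2C(=O)CC[N:3]2[C@@H:2](C2CCC2)[O:7]1`. The step drawn here, read from left to right, is a 1,3-dipolar cycloaddition of an azomethine imine to a carbonyl group.

Take the partners one at a time. The left one, `O=C1CC/[N+:3](=[CH:2]\C2CCC2)[N-:9]1`, is a ring of five atoms. You will find a carbonyl carbon in that ring, two methylene carbons and two nitrogens bonded to each other. N3 carries the positive formal charge and a double bond to C2, which stands outside the ring and bears the cyclobutyl group. N9 carries the negative formal charge and is bonded to the carbonyl carbon of the ring. The other partner, `C[CH:6]=[O:7]`, is acetaldehyde: C6 bears the methyl group and a double bond to O7.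

Now go to the right-hand side, `C[C@H:6]1[O:7][C@H:2](C2CCC2)[N:3]2CCC(=O)[N:9]12`, and compare. Two five-membered rings share the nitrogen-nitrogen bond there. Trace the new ring with your finger: C2 is bonded to O7, O7 to C6, C6 to N9, N9 to N3, and N3 back to C2. Two bonds form, then, C2-O7 and N9-C6. C2-N3 drops to a single bond, and O7-C6 drops to a single bond. Both nitrogens are neutral on that side. The transition state on this path has the exo shape.

You need two conventions for what comes next. Unless something else is named, an energy here is an electronic energy at B3LYP-D3(BJ)/def2-SVP in the gas phase and a barrier is counted from the complex of the two partners. Bond orders are Wiberg bond orders in the IAO basis. Along the path the bonds change in one stage.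

Look at C2 and O7, and at N9 and C6: the point at 24% of the stretch of the path in which the bonds change has an electronic energy at B3LYP-D3(BJ)/def2-SVP in the gas phase of 4.6 kcal/mol above the complex of the two partners, with 2.36 Å for C2-O7 (bond order 0.09), 2.23 Å for N9-C6 (0.20).

Where does the transition state lie? The transition state lies at 55% of the stretch of the path in which the bonds change. Look again at the same atoms, C2 with O7 and N9 with C6: the point at 55% of the stretch of the path in which the bonds change has an electronic energy at B3LYP-D3(BJ)/def2-SVP in the gas phase of 9.8 kcal/mol above the complex of the two partners, with 2.05 Å for C2-O7 (bond order 0.31), 1.87 Å for N9-C6 (0.52).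

How high is the barrier, then? The calculation arrives at a barrier that comes to 9.8 kcal/mol above the complex of the two partners, in electronic energy at B3LYP-D3(BJ)/def2-SVP in the gas phase. Beside it stands a barrier that comes to 9.2 kcal/mol above the complex of the two partners, in electronic energy at ωB97M-V/def2-TZVP//B3LYP-D3(BJ)/def2-SVP in the gas phase.

Is this transition state early, central or late? At the transition state the two forming bonds stand, on average, at 42% of their change in bond order; under 40% counts as early and over 60% as late, so it is central; the per cent of the stretch measures something else, the place on the way.

From the point at 55% of the stretch of the path in which the bonds change, the energy has 23.4 kcal/mol yet to fall to the minimum at the product end of the path. Next comes a -13.6 kcal/mol reaction energy between the minima at the two ends of the path, in electronic energy at B3LYP-D3(BJ)/def2-SVP in the gas phase.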